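Start at the reactant end of the path, where every bond stands as drawn: `Clc1ccc([C:9]#[CH:4])cc1.C1CO[BH:8]O1>>Clc1ccc(/[CH:9]=[CH:4]/[B:8]2OCCO2)cc1`. As drawn, from left to right, this step is a hydroboration of an alkyne by a free monomeric borane, boron and hydrogen adding to one side over four centres.

Read the drawing atom by atom and trust only what it shows. One molecule holds a triple bond between C9 and C4. C9 is attached to a benzene ring with a chlorine at the opposite position, and C4 bears one hydrogen. The other molecule is a five-membered ring of one boron, two oxygens and two carbons. Its boron, B8, bears H8. On the right of the arrow, B8 stands on C4, the former H8 stands on C9, and C4 and C9 are joined by a double bond. The bookkeeping is plain from the structures: C4-B8 forms, C9-H8 forms, B8-H8 breaks.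

Energies are another matter. For those the calculation is the only witness, and a witness must be held to its terms. Energies are given in electronic energy at B3LYP-D3(BJ)/def2-SVP in the gas phase and a barrier is counted from the complex of the two partners, unless something else is named. Likewise, by bond order is meant the Wiberg bond order in the IAO basis.

Now look at C4, B8 and H8 near the start of the stretch. How far is B8 from C4 there, and what is left of B8-H8? The point at 2% of the stretch of the path in which the bonds change has an electronic energy at B3LYP-D3(BJ)/def2-SVP in the gas phase of 23.6 kcal/mol above the complex of the two partners, with 2.35 Å for C4-B8 (bond order 0.13), 2.32 Å for C9-H8 (0.00), 1.19 Å for B8-H8 (0.92).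

Take nothing for granted about the summit over C4, C9, B8 and H8. How high is it? The climb comes out as a barrier of 40.6 kcal/mol in electronic energy above the complex of the two partners at B3LYP-D3(BJ)/def2-SVP in the gas phase. Beside it stands a barrier of 40.9 kcal/mol in electronic energy above the complex of the two partners at ωB97M-V/def2-TZVP//B3LYP-D3(BJ)/def2-SVP in the gas phase.

The same atoms again: where does the transition state lie? 39% of the stretch of the path in which the bonds change lies before the transition state. And C4-B8, C9-H8 and B8-H8: how far have they come at that saddle point? At the transition state the three forming and breaking bonds stand, on average, at 33% of their change in bond order; under 40% counts as early and over 60% as late, so it is early; the per cent of the stretch measures something else, the place on the way. In the calculation, the path runs in one stage.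

Follow H8 onward, the atom with two claimants, B8 and C9. Does the former H8 now belong to C9, and has C4-B8 taken hold? The point at 74% of the stretch of the path in which the bonds change has an electronic energy at B3LYP-D3(BJ)/def2-SVP in the gas phase of 4.6 kcal/mol above the complex of the two partners, with 1.53 Å for C4-B8 (bond order 0.93), 1.12 Å for C9-H8 (0.82), 1.74 Å for B8-H8 (0.10). The point at 74% of that stretch is not the path's end: its energy stands 51.1 kcal/mol above the minimum at the product end of the path. The step has a -46.5 kcal/mol reaction energy in electronic energy between the minima at the two ends of the path at B3LYP-D3(BJ)/def2-SVP in the gas phase.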